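The reaction as drawn is `C([C@@H]1[C@H]([C@H]([C@H](c2cc3[n:9]cnc(N)c3[nH]2)N1)O)O)O.C(NC)([CH2:5][Cl:2])=O>>c1[n+:9](c2cc([C@H]3[C@@H]([C@@H]([C@H](N3)CO)O)O)[nH]c2c(N)n1)[CH2:5]C(NC)=O.[Cl-:2]`. On the chloroacetamide, C5 is a methylene carbon that carries Cl2 and stands next to the carbonyl carbon of an amide whose nitrogen bears a methyl group. On the substrate, N9 is a nitrogen of the six-membered ring. One of its neighbours is a ring carbon bearing hydrogen, and the other is a carbon shared with the five-membered ring. N9 itself carries no hydrogen. An amino group stands on the ring carbon opposite N9. The fused five-membered ring holds a nitrogen with a hydrogen on it, and the carbon next to that nitrogen bears a saturated five-membered ring with hydroxyl groups.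

What happens here is an SN2 attack on an alkyl halide by the ring nitrogen of a pyridine-type ring. Two bonds change: N9-C5 forms and C5-Cl2 breaks. In the product N9 bears a positive formal charge and Cl2 stands alone as chloride. How long are these two bonds at the saddle point, and how much of each bond is there? Which of the two partners gives up charge? And how high is the barrier?

The computation yields a C5-Cl2 length of 1.78 Å at the reactant end, and on the other side of the reaction N9-C5 measuring 1.47 Å in the path's last minimum. Between these two pictures stands a structure with lengths of 1.96 Å for N9-C5 and 2.33 Å for C5-Cl2 in the transition state. Next, the bond orders: GFN2-xTB gave the Wiberg bond orders and the charges. That same structure carries N9-C5 with a bond order of 0.39 at the saddle beside C5-Cl2 with a bond order of 0.47. As for the charge, the substrate has given up charge at the transition state, and the chloroacetamide has taken up charge at the transition state.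

OrbMol v2 (a neural network potential) supplied both energies and geometries. Now the energy: the measure is gas-phase electronic energy, from the partners' complex, except where stated. This step has a barrier that comes to 36.2 kcal/mol. One initial conformer lies behind the barrier. The potential aims to copy ωB97M-V with def2-TZVPD.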